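`C[CH2:4][N:7](N)[CH:3]=O`

Both reactants have N7 bonded to the formyl carbon C3, to an amino group and to C4. C4 holds H4 and a second group: a methyl group in `C[CH2:4][N:7](N)[CH:3]=O`, an amino group in `N[CH2:4][N:7](N)[CH:3]=O`. That group is the one change, and it sits directly on an atom that loses a bond. The step as drawn: C4-H4 breaks, C3-H4 forms, N7-C3 breaks and C4-N7 rises to a double bond. The reacting atoms C4, N7, C3 and H4 form a ring of four atoms at the transition state. The products are `C/C=N\N` in the methyl member, `N/C=N\N` in the amino member, and in both `C=O`.

From these structures the forecaster reasoned that H4 would move toward the electrophilic formyl carbon with hydridic character. It reasoned that C4 would take on partial positive charge on its way to the imine carbon. Any group that helped C4 give up H4 should lower the barrier. The forecaster thought the lone pair of the amino group should donate into C4 while H4 departed. It expected the methyl group to offer only weak donation. Some extra stabilisation of the amino reactant would trim part of that advantage, but the forecaster judged the effect at the transition state to be the stronger one. The forecaster expected the amino member to have the clearly lower barrier, and it judged the gap from what a swap of methyl for amino on a hydride-donating carbon would typically give.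

Energies are given in electronic energy at ωB97M-V/def2-TZVP//B3LYP-D3(BJ)/def2-SVP in the gas phase, unless something else is named, and a barrier is counted from the minimum at the reactant end of the path. The blind forecast that the amino member would have the lower barrier holds: the barrier in electronic energy above the minimum at the reactant end of the path at ωB97M-V/def2-TZVP//B3LYP-D3(BJ)/def2-SVP in the gas phase for the methyl member, 82.0 kcal/mol, is higher than that for the amino member, 70.6 kcal/mol. As to the size of the gap, the blind forecast of 5.0 kcal/mol for the gap by which the amino member would lie below the other, both barriers taken in electronic energy above the minimum at the reactant end of the path at ωB97M-V/def2-TZVP//B3LYP-D3(BJ)/def2-SVP in the gas phase, came out 6.4 kcal/mol too small. Going from the methyl member to the amino member, the barrier in electronic energy above the minimum at the reactant end of the path at ωB97M-V/def2-TZVP//B3LYP-D3(BJ)/def2-SVP in the gas phase of the amino member lies 11.4 kcal/mol below that of the methyl member. The calculation also gives a barrier for the methyl member of 83.6 kcal/mol in electronic energy above the minimum at the reactant end of the path at B3LYP-D3(BJ)/def2-SVP in the gas phase. The amino member comes to a barrier for the amino member of 68.5 kcal/mol in electronic energy above the minimum at the reactant end of the path at B3LYP-D3(BJ)/def2-SVP in the gas phase.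

The transition states now. By bond order is meant the Wiberg bond order in the IAO basis, by charge the IAO charge, at B3LYP-D3(BJ)/def2-SVP. The changed group sits on C4. The bond to ask about there is C4-H4. In the amino member, at the transition state of the amino member, N7-C3 is less advanced than C4-H4. In the calculation, the mean share of their change in bond order that the three forming and breaking bonds have made at the transition state of the amino member, 54%, is smaller than that at the transition state of the methyl member, 61%. Placed on the path, the transition state of the methyl member is late, and the transition state of the amino member is central. How evenly do the bonds change? The synchronicity at the transition state of the methyl member, 0.93, is larger than that at the transition state of the amino member, 0.87.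

Now the charges, going round the ring from the carbon that holds the group. The charge on C4 at the transition state of the methyl member, 0.10 e, is more negative than that at the transition state of the amino member, 0.16 e. Moving on to the nitrogen, the charge on N7 at the transition state of the methyl member, -0.26 e, and that at the transition state of the amino member, -0.25 e, are about the same. At the formyl carbon, the charge on C3 at the transition state of the amino member, 0.21 e, is more positive than that at the transition state of the methyl member, 0.17 e.

Where does the step end? The reaction energy in electronic energy between the minima at the two ends of the path at ωB97M-V/def2-TZVP//B3LYP-D3(BJ)/def2-SVP in the gas phase for the amino member, 24.4 kcal/mol, is lower than that for the methyl member, 32.2 kcal/mol.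

The migrating atom remains. The charge on H4 at the transition state of the amino member, -0.02 e, is more negative than that at the transition state of the methyl member, 0.10 e.

Does the barrier go along with the charge on H4?

In this pair the lower barrier in electronic energy above the minimum at the reactant end of the path at ωB97M-V/def2-TZVP//B3LYP-D3(BJ)/def2-SVP in the gas phase goes with the more negative charge on H4 at the transition state.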